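Which bonds have to be made and which have to be broken in `[CH:2]#[N+:1][CH2-:5].O=C(c1ccco1)[CH:7]=[CH2:8]>>O=C(c1ccco1)[C@@H:7]1[CH:2]=[N:1][CH2:5][CH2:8]1`? C2-C7 and C5-C8 are the two new bonds, and C7-C8 drops to a single bond. Is any bond broken outright? None is: every pair of atoms joined in the partners stays joined in the product.

Now take the partners one at a time. In `[CH:2]#[N+:1][CH2-:5]` a chain runs from C2, a carbon with one hydrogen, through N1 to C5, a methylene end. N1 carries the formal positive charge and C5 the formal negative one. C2 and N1 share a triple bond there. In `[CH2:8]=[CH:7]C(=O)c1ccco1` C7 and C8 share the double bond. C8 is the terminal methylene, and C7 holds the carbonyl group, whose other side holds the furan ring.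

Which end meets which? Look at `O=C(c1ccco1)[C@@H:7]1[CH:2]=[N:1][CH2:5][CH2:8]1`. C2 is joined to C7, the carbon next to the carbonyl group, and C5 is joined to C8. Walk round the new ring: C7, C2, N1, C5, C8, and back to C7. That is a five-membered ring, and it holds the three atoms of the chain and the two carbons of the double bond.

What has become of the triple bond and the charges? C2 and N1 now share a double bond, so the ring holds an imine, and the product is drawn with no formal charges. C5 and C8 stand side by side as two methylene groups. N1-C5 is drawn as a single bond on both sides of the arrow. C7 now bears one hydrogen, the carbonyl group and two ring bonds, and the drawing gives it a defined configuration. In the transition state of this step the carbonyl group is s-cis to the reacting C7-C8 double bond.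

Energies are electronic, at B3LYP-D3(BJ)/def2-SVP; the barrier is counted from the complex of the two partners; each number in a solvent rests on single points at the gas-phase geometries and is set against the gas phase; 0.5 kcal/mol or less counts as about the same. The calculation gives this step a barrier of 4.7 kcal/mol in the gas phase. In the conductor-like model acetonitrile lowers the barrier by 1.2 kcal/mol and toluene lowers it by 0.6 kcal/mol. The furan ring is attached to the new ring through the carbonyl group at C7. In SMD acetonitrile lowers the barrier by 1.1 kcal/mol and toluene lowers it by 0.9 kcal/mol. For each solvent the two continuum models, the conductor-like one and SMD, give barriers within 0.5 kcal/mol of each other. By charge is meant the IAO charge. The labelled atoms are N1, C2 and C5 of the three-atom chain and C7 and C8 of the double bond next to the carbonyl group: C2-C7 and C5-C8 form there, and C7-C8 drops to a single bond. At the transition state the labelled atoms bear 0.12 e less charge, signs aside, than at the reactant end of the path. In every 100 steps computed alike whose labelled atoms bear over 0.10 e less charge, signs aside, at the transition state, acetonitrile in the conductor-like model lowers the barrier in 31, raises it in 31 and leaves it about the same in 38: this step belongs to the 31 with the lower barrier; in SMD acetonitrile lowers this step's barrier.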